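Let us begin with what the forecaster could see. It had the structures, the bonds that change, the level and the medium, and it had no number from the calculation: no energy, no length, no charge. Here is the step, as you would find it on the board: `N#CC[C:9]#[N+:5][S-:8].CC[CH:7]=[C:6](C)C>>CC[C@@H:7]1[C:9](CC#N)=[N:5][S:8][C:6]1(C)C`.

The step drawn here, read from left to right, is a 1,3-dipolar cycloaddition of a nitrile sulfide to an alkene.

Partner A is `N#CC[C:9]#[N+:5][S-:8]`, which bears N5, S8 and C9, and partner B is `CC[CH:7]=[C:6](C)C`, which bears C6 and C7.

What can you read off the drawing? N5 stands between C9 and S8, and C9 carries a methylene group that ends in a cyano group. C6 carries two methyl groups, while C7 carries an ethyl group and a hydrogen. C9-C7 and S8-C6 form, C7-C6 drops to a single bond, C9-N5 drops to a double bond, and the product is a five-membered ring.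

What could one reason from that alone? The forecaster reasoned that a small carbon end meeting the secondary carbon C7 would make C9-C7 the shorter of the two forming bonds. It thought that large sulfur and the tertiary carbon C6 would keep S8-C6 longer. The forecaster concluded that both new bonds would still be far from their product lengths, and it pictured the transition state as central. The forecaster judged the nitrile sulfide a reactive partner. It expected the two methyl groups on C6 to make the approach of sulfur costly, and it weighed that cost against the reactivity to reach a figure for the barrier.

Now open the calculation. The saddle point carries a single imaginary frequency of 336i cm-1. Along the path the bonds change in one stage.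

Start with the carbon end of the new ring. For this bond you get C9-C7 at 1.52 Å at the product end of the path and C9-C7 at 2.23 Å at the transition state. The forecast of 2.20 Å for C9-C7 came out 0.03 Å too short, which counts as a hit.

And the sulfur end? Here the optimised structures have S8-C6 at 1.88 Å at the product end of the path and S8-C6 at 2.94 Å at the transition state. The forecast of 2.60 Å for S8-C6 came out 0.34 Å too short.

How far have the bonds come, then? Lengths are one measure, and bond orders are another. The bond orders are of Wiberg's kind, in the IAO basis and the charges are IAO charges, at B3LYP-D3(BJ)/def2-SVP. The forming bonds appear as C9-C7 with a bond order of 0.28 at the transition state and S8-C6 with a bond order of 0.19. For the two other changing bonds you read C9-N5 with a bond order of 2.18 and C7-C6 with a bond order of 1.59. C9-C7 has covered 29% of the way to its product bond order, and S8-C6 has covered 21% of the way to its product bond order. On average the two forming bonds stand at 25% of their change in bond order, and the computed structure has a synchronicity of 0.84 at the transition state. The blind forecast that the transition state would be central does not hold: the transition state is early.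

Where does the charge go? Partner B has given up 0.07 e of charge at the transition state, and partner A has taken up 0.07 e of charge at the transition state. On S8 you see a charge of -0.09 e on S8 at the reactant end of the path and a charge of -0.02 e on S8 at the transition state.

Look at the orbitals next. Partner A offers the HOMO of partner A at -6.3 eV at B3LYP-D3(BJ)/def2-SVP and the LUMO of partner A at -1.1 eV at B3LYP-D3(BJ)/def2-SVP. Partner B offers the HOMO of partner B at -6.3 eV at B3LYP-D3(BJ)/def2-SVP and the LUMO of partner B at 0.6 eV at B3LYP-D3(BJ)/def2-SVP. Which pairing stands closer? The gap from the HOMO of partner A to the LUMO of partner B at B3LYP-D3(BJ)/def2-SVP, 7.0 eV, is larger than the gap from the HOMO of partner B to the LUMO of partner A at B3LYP-D3(BJ)/def2-SVP, 5.2 eV.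

That brings us to the energies, and you need the convention for them. Unless something else is named, an energy here is an electronic energy with zero-point energy at ωB97X-D/def2-TZVP on geometries from B3LYP-D3(BJ)/def2-SVP in the gas phase, and a barrier is counted from the separated molecules. Over the whole step, the calculation arrives at a reaction energy in electronic energy with zero-point energy between the separate, relaxed molecules of the two sides at ωB97X-D/def2-TZVP//B3LYP-D3(BJ)/def2-SVP in the gas phase that comes to -50.2 kcal/mol.

What does it cost to bring the two partners into their shapes at the saddle point? The electronic distortion energy of partner B at B3LYP-D3(BJ)/def2-SVP in the gas phase, 6.9 kcal/mol, is smaller than that of partner A, 13.5 kcal/mol. The 13.5 kcal/mol of electronic energy to distort partner A, the 6.9 kcal/mol of electronic energy to distort partner B and the electronic interaction energy of -16.8 kcal/mol between them add up to the barrier of 3.6 kcal/mol in electronic energy above the separated molecules at B3LYP-D3(BJ)/def2-SVP in the gas phase.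

How high is the barrier, finally? In the calculation, the barrier in electronic energy with zero-point energy above the separated molecules in the gas phase, always with the saddle point and the minima on both sides as optimised at B3LYP-D3(BJ)/def2-SVP, comes to 4.6 kcal/mol at B3LYP-D3(BJ)/def2-SVP, 15.3 kcal/mol at B3LYP/6-31G(d), 7.0 kcal/mol at PBE0-D3(BJ)/def2-TZVP, 8.6 kcal/mol at ωB97X-D/def2-SVP and 11.3 kcal/mol at ωB97X-D/def2-TZVP. The blind forecast of 16.0 kcal/mol for the barrier in electronic energy with zero-point energy above the separated molecules at ωB97X-D/def2-TZVP//B3LYP-D3(BJ)/def2-SVP in the gas phase came out 4.7 kcal/mol too high.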